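Let us write the step on the board: `O=C1CC[N+:3](=[CH2:7])[N-:6]1.Fc1cccc(C[C:1]#[CH:8])c1>>O=C1CC[N:3]2[CH2:7][CH:8]=[C:1](Cc3cccc(F)c3)[N:6]12`. We start with what sits on the reacting atoms. C7 is a methylene end, doubly bonded to N3, the ring nitrogen with the formal plus charge. N6 carries the formal minus charge, and its neighbours are N3 and a ring carbonyl carbon. On the other partner, C8 is the terminal alkyne carbon with one hydrogen, while C1 carries a benzyl group whose aryl ring bears a fluorine. Reading across the arrow, C7-C8 forms and N6-C1 forms. C7-N3 drops to a single bond, and C8-C1 drops to a double bond. The product has two five-membered rings that share a nitrogen-nitrogen bond. The step drawn here, read from left to right, is a 1,3-dipolar cycloaddition of an azomethine imine to an alkyne.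

Now for what one would expect from the structures alone. The forecaster reasoned that the benzyl group on C1 should neither raise nor lower the barrier much. It reasoned that the carbonyl would withdraw from N6 and make a moderately reactive dipole. The forecaster expected a barrier a little above what a conjugated alkyne would give. It reasoned that counting from the complex would add some pre-association to climb. The forecaster expected the step to run downhill. It reasoned that pi bonds would be traded for two new sigma bonds. The alkene left in the ring should be conjugated to N6.

How high is the climb, then? For the numbers that come now, unless the sentence names something else, read every energy as electronic energy at ωB97M-V/def2-TZVP on geometries from B3LYP-D3(BJ)/def2-SVP in the gas phase and every barrier as measured from the complex of the two partners. The calculation finds a 15.9 kcal/mol barrier above the complex of the two partners, in electronic energy at ωB97M-V/def2-TZVP//B3LYP-D3(BJ)/def2-SVP in the gas phase. The blind forecast of 19.0 kcal/mol for the barrier in electronic energy above the complex of the two partners at ωB97M-V/def2-TZVP//B3LYP-D3(BJ)/def2-SVP in the gas phase turned out 3.1 kcal/mol too high.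

Keeping those geometries, we go through the levels, and the barrier in electronic energy above the complex of the two partners in the gas phase, always with the saddle point and the minima on both sides as optimised at B3LYP-D3(BJ)/def2-SVP, comes to 12.1 kcal/mol at B3LYP-D3(BJ)/def2-SVP, 11.1 kcal/mol at B3LYP-D3(BJ)/6-31G(d), 16.9 kcal/mol at M06-2X/def2-TZVP, 12.4 kcal/mol at PBE0-D3(BJ)/def2-TZVP and 15.9 kcal/mol at ωB97M-V/def2-TZVP. Taking the shifts one at a time, with B3LYP-D3(BJ)/def2-SVP as the reference, B3LYP-D3(BJ)/6-31G(d)//B3LYP-D3(BJ)/def2-SVP moves the barrier, counted from the complex of the two partners, by no more than 1.0 kcal/mol, in electronic energy in the gas phase: the two values count as about the same. Next on our list, with B3LYP-D3(BJ)/def2-SVP as the reference, PBE0-D3(BJ)/def2-TZVP//B3LYP-D3(BJ)/def2-SVP moves the barrier, counted from the complex of the two partners, by no more than 0.3 kcal/mol, in electronic energy in the gas phase: the two values count as about the same. For the remaining entry, with B3LYP-D3(BJ)/def2-SVP as the reference, M06-2X/def2-TZVP//B3LYP-D3(BJ)/def2-SVP gives a barrier, counted from the complex of the two partners, that is 4.8 kcal/mol higher, in electronic energy in the gas phase.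

Where does the step lead? It ends with a -52.9 kcal/mol reaction energy between the minima at the two ends of the path, in electronic energy at ωB97M-V/def2-TZVP//B3LYP-D3(BJ)/def2-SVP in the gas phase. The blind forecast of -58.0 kcal/mol for the reaction energy in electronic energy between the minima at the two ends of the path at ωB97M-V/def2-TZVP//B3LYP-D3(BJ)/def2-SVP in the gas phase turned out 5.1 kcal/mol too low. The same two minima also carry a -53.6 kcal/mol reaction energy between the minima at the two ends of the path, in electronic energy at B3LYP-D3(BJ)/def2-SVP in the gas phase.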